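On seeing `CO` and `C=C(C)N` side by side, the forecaster thought of a four-centre exchange between two closed-shell molecules with nothing at hand to assist it. What do the drawn structures themselves say? In the labelled reaction `O[CH3:9].C=[C:1](C)[NH2:8]>>C=[C:1](C)[CH2:9]O.[NH3:8]`, C9 of the alcohol carries H9, and C1 of the second reactant carries the amino nitrogen N8. In the products C9 sits on C1 and the former H9 sits on N8. C9-C1 forms and H9-N8 forms. C9-H9 breaks and C1-N8 breaks. The reacting atoms make a ring of four atoms at the transition state.

How high would a mind without a computer put the barrier? The forecaster reasoned that a bond from carbon to hydrogen, which it mistakenly called unactivated although the bond is α to oxygen, has to give up its hydrogen while substitution takes place at an unsaturated carbon. It reasoned that a small ring of reacting atoms adds to the cost. The forecaster thought that the hydroxyl group on C9 and the lone pair on N8 should help somewhat. It expected the loss of the interplay between that lone pair and the double bond to count against this help. The barrier should therefore be very high, in the forecaster's view.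

What about the two bonds between heavy atoms? The forecaster assumed that the two sides would differ little in energy, and it inferred that both of these bonds should be substantially stretched at the transition state. It expected C1-N8 to be clearly elongated, since the amine would have to begin leaving in order to take up H9. It expected C9-C1 to be long still, because C9 could not bind until H9 had largely gone. The forecaster judged that breaking and forming bonds would be about equally advanced, so it guessed a central transition state.

The energies are electronic energies at B3LYP-D3/TZVP in the gas phase, each side as the set optimised it, each molecule on its own: the energies and the saddle point come from the RGD1 data set, which assigned the saddle point to this reaction with a trained classifier and reports no path followed from it at a DFT level. Ours are the bond orders (Wiberg, IAO basis) and the IAO charges, at B3LYP-D3(BJ)/def2-SVP on the set's geometries.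

Before any energy, what has to be known is where the four atoms stand at the saddle point. For the new bond between the carbons the optimised structure has a C9-C1 distance of 2.53 Å at the transition state, with a C9-C1 bond order of 0.21. The forecast of 2.05 Å for C9-C1 was 0.48 Å too short. And the bond to nitrogen that has to go? There the geometry shows a C1-N8 distance of 1.48 Å, along with a C1-N8 bond order of 0.93. On this length, the forecast of 1.75 Å for C1-N8 was 0.27 Å too long.

Where is the hydrogen? The same structure has a C9-H9 distance of 2.60 Å and an H9-N8 distance of 1.02 Å. In bond orders, the bond order of C1-N8 at the transition state, 0.93, is larger than that of C9-H9, 0.02, and the bond order of H9-N8 at the transition state, 0.87, is larger than that of C9-C1, 0.21.

How far has each bond come, counted as a share of its own change? For the two bonds to hydrogen, C9-H9 stands at 98% of its change in bond order at the transition state, and H9-N8 stands at 92% of its change in bond order. For the two bonds at C1, C9-C1 stands at 21% of its change in bond order, and C1-N8 stands at 19% of its change in bond order. Set against each other, at the transition state, C9-C1 is less advanced than C9-H9, and at the transition state, C1-N8 is less advanced than H9-N8. The spread among the four is expressed by a synchronicity of 0.57 at the transition state. What does the mean say? On average the four forming and breaking bonds stand at 58% of their change in bond order at the transition state. As to the place of the saddle point between the two sides, the blind forecast that the transition state would be central holds: the saddle point is central.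

Now the energies. How do the two sides compare? The calculation finds a -2.3 kcal/mol reaction energy. For the way back there is a reverse barrier above the separate products that comes to 79.1 kcal/mol. In the forward direction the computed result is a barrier above the separate reactants that comes to 76.8 kcal/mol. The blind forecast of 92.0 kcal/mol for the barrier was 15.2 kcal/mol too high.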